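The reactant end of the path holds two partners, and the reaction as drawn reads `Cl[C:6]#[N+:5][O-:9].C[C@H](Br)[CH:7]=[O:1]>>C[C@H](Br)[C@@H:7]1[O:9][N:5]=[C:6](Cl)[O:1]1`. As drawn, from left to right, this step is a 1,3-dipolar cycloaddition of a nitrile oxide to a carbonyl group.

One partner, `[O-:9][N+:5]#[C:6]Cl`, is a chain in which chlorine sits on C6, C6 is triple-bonded to N5, and N5 is bonded to O9. N5 carries a formal positive charge and O9 a formal negative charge. The other partner, `C[C@H](Br)[CH:7]=[O:1]`, has C7 double-bonded to O1. C7 also bears one hydrogen and a carbon that carries bromine and a methyl group.

Two bonds form. C6-O1 joins C6 to the carbonyl oxygen, and O9-C7 joins the terminal oxygen of the chain to the carbonyl carbon. C6-N5 drops to a double bond. O1-C7 drops to a single bond. The drawing of `C[C@H](Br)[C@@H:7]1[O:9][N:5]=[C:6](Cl)[O:1]1` has a ring of five atoms: C7, O9, N5, C6 and O1. Its formal charges are gone, the chlorine stays on C6, and the bromine-bearing carbon stands outside the ring on C7.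

What is open is the place of the transition state on the way, its height, and the progress of the bond changes when it is reached. Unless something else is named, an energy here is an electronic energy at B3LYP-D3(BJ)/def2-SVP in the gas phase, and a barrier is counted from the complex of the two partners. By bond order is meant the Wiberg bond order in the IAO basis, by charge the IAO charge.

How far apart are C6 and O1, and O9 and C7, at the reactant end of the stretch in which these bonds change? At 1% of the stretch of the path in which the bonds change the electronic energy at B3LYP-D3(BJ)/def2-SVP in the gas phase is 6.8 kcal/mol above the complex of the two partners, with C6-O1 at 2.39 Å (bond order 0.04), O9-C7 at 2.48 Å (0.07).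

Where does the transition state lie? The transition state lies at 37% of the stretch of the path in which the bonds change. The atoms to look at there are again C6, O1, O9 and C7. At 37% of the stretch of the path in which the bonds change the electronic energy at B3LYP-D3(BJ)/def2-SVP in the gas phase is 12.9 kcal/mol above the complex of the two partners, with C6-O1 at 1.99 Å (bond order 0.28), O9-C7 at 2.19 Å (0.26).

How high is this transition state? The calculation gives a barrier of 12.9 kcal/mol in electronic energy above the complex of the two partners at B3LYP-D3(BJ)/def2-SVP in the gas phase, and beside it a barrier of 13.9 kcal/mol in electronic energy above the complex of the two partners at ωB97M-V/def2-TZVP//B3LYP-D3(BJ)/def2-SVP in the gas phase.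

How far have the bond changes come at this point? Judged by how far the bond changes have come at the transition state, 27% on average (under 40% early, over 60% late), the transition state is early; the per cent of the stretch says where it lies on the way, which is another measure. The path has a single stage.

The point at 37% of the stretch of the path in which the bonds change is not the path's end: its energy stands 46.8 kcal/mol above the minimum at the product end of the path. Next comes a reaction energy of -33.9 kcal/mol in electronic energy between the minima at the two ends of the path at B3LYP-D3(BJ)/def2-SVP in the gas phase. On the same geometries the more reliable ωB97M-V/def2-TZVP gives this step a reaction energy of -43.9 kcal/mol.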